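`[CH:5]#[N+:6][NH-:2].C/[CH:1]=[CH:7]/C#N`

The substituents at the reacting atoms all lie on the alkene: in `C/[CH:1]=[CH:7]/C#N` a methyl group sits on C1 and a cyano group on C7, each beside one hydrogen, whereas C5 and N2 of `[CH:5]#[N+:6][NH-:2]` each bear hydrogen alone. The product as drawn is `C[C@@H:1]1[CH:5]=[N:6][NH:2][C@H:7]1C#N`. The step drawn here, read from left to right, is a 1,3-dipolar cycloaddition of a nitrile imine to an alkene.

The nitrile imine is drawn with a positive formal charge on N6 and a negative one on N2, and the product carries no formal charge. On the product side C5-C1 and N2-C7 are new bonds, and they close a ring of five atoms, running C1, C5, N6, N2, C7. C1-C7 drops to a single bond. C5-N6, drawn triple in the nitrile imine, is drawn double in the product. No bond is lost outright. In the product C1 and C7 are stereocentres, with C1 bonded to C5 and the methyl group, and C7 bonded to N2 and the cyano group.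

Electronic energies in the gas phase are used throughout; reaction energies are differences between the separate, relaxed molecules of the two sides; the geometries come from B3LYP-D3(BJ)/def2-SVP and stay the same at both levels. The reaction energy of this step is -56.6 kcal/mol at B3LYP-D3(BJ)/def2-SVP, -63.2 kcal/mol at ωB97M-V/def2-TZVP, a shift of -6.6 kcal/mol. In this class, with 323 steps counted, the median shift is -5.1 kcal/mol, with eight of ten between -6.4 kcal/mol and -2.9 kcal/mol; this step, one of those counted, lies under that span. For a further step in this class, the reaction energy at ωB97M-V/def2-TZVP is estimated as the one at B3LYP-D3(BJ)/def2-SVP less 5.1 kcal/mol; 2.2 kcal/mol is the margin, as far as that span reaches from the median; it is the shift's spread that the margin measures: how near either level comes to the true value is another matter. Applied to this step, the rule turns -56.6 kcal/mol into -61.7 kcal/mol (less 5.1 kcal/mol); the calculation at ωB97M-V/def2-TZVP has -63.2 kcal/mol; the two values lie 1.5 kcal/mol apart, inside the margin; since the margin is the span's longer side, a step beyond the end nearer the median can still lie inside it.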